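`FC(F)(F)[C:7]([CH:5]=[CH2:9])=[O:4].C1C[CH:6]=[CH:1]O1`

C9-C1, O4-C6, C5-C7, C9-C5, C7-O4 and C1-C6 are the bonds that change in `FC(F)(F)[C:7]([CH:5]=[CH2:9])=[O:4].C1C[CH:6]=[CH:1]O1>>FC(F)(F)[C:7]1=[CH:5][CH2:9][C@H:1]2OCC[C@H:6]2[O:4]1`. The open-chain reactant is `[CH2:9]=[CH:5][C:7](=[O:4])C(F)(F)F`, a vinyl ketone: the methylene carbon C9 is double-bonded to C5, C5 is singly bonded to the carbonyl carbon C7, and C7 is double-bonded to O4 and carries a trifluoromethyl group. The cyclic reactant is `[CH:6]1=[CH:1]OCC1`, a dihydrofuran: a five-membered ring of four carbons and one oxygen, with a double bond between C1 and C6. The atoms C9, C5, C7 and O4 make up the heterodiene, a chain of four atoms, and C1 and C6 make up the alkene.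

As drawn, from left to right, this step is a hetero-Diels-Alder reaction of a heterodiene with an alkene.

Two bonds form. C9-C1 is a new bond from the methylene end of the heterodiene to the alkene carbon that carries the ring oxygen. O4-C6 is a new bond from the carbonyl oxygen to the alkene carbon that carries a ring methylene. C5-C7 rises to a double bond. C9-C5 drops to a single bond, C7-O4 drops to a single bond, and C1-C6 drops to a single bond. No bond on my list breaks outright; these four change order.

Now what sits at the reacting atoms, as drawn. C9 bears two hydrogens and no substituent, and C5 bears one hydrogen. C7 bears the trifluoromethyl group. C1 bears one hydrogen and the ring oxygen; C6 bears one hydrogen and a ring methylene.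

The product is `FC(F)(F)[C:7]1=[CH:5][CH2:9][C@H:1]2OCC[C@H:6]2[O:4]1`, two fused rings that share C1-C6: a six-membered ring made of C7, C5, C9, C1, C6 and O4, and the original five-membered ring, now saturated. In the six-membered ring, C7 is double-bonded to C5, singly bonded to O4, and still carries the trifluoromethyl group. C9 is now a ring methylene between C5 and C1. C1 and C6 are stereocentres as drawn, each with one hydrogen and one oxygen: the ring oxygen on C1, O4 on C6.

At the saddle point the reacting atoms form a ring of six atoms, and the shape is exo.

Counted from the complex of the two partners, the energies are electronic, at B3LYP-D3(BJ)/def2-SVP in the gas phase; how far a bond has come is measured by the share made of its change in Wiberg bond order from end to end of the path. This step's barrier is 22.6 kcal/mol and its reaction energy -22.5 kcal/mol. At the saddle point C9-C1 measures 2.10 Å (bond order 0.42) and O4-C6 measures 2.12 Å (bond order 0.31). At the saddle point the two forming bonds have come 38% of their way on the mean; its class, 165 steps computed alike, has a median of 35%, with eight of ten from 28% to 42%: this step lies inside that span. These steps split at their median reaction energy, -29.0 kcal/mol: the more downhill half has its saddle points at a median of 30%, the other half at 39%: in this class the bonds have come less far at the saddle points of the more downhill steps; this step is of the less downhill half. Three classes computed alike, in the order of their median reaction energies, each with that median and with the median of how far the bonds have come at its saddle points: a diimide reduction of an alkyne, 67 steps: -89.5 kcal/mol, 15%; this step's class, 165 steps: -29.0 kcal/mol, 35%; a four-electron ring opening of a 1-azetine, 284 steps: -6.2 kcal/mol, 46%. Of every 100 steps of this step's class 63 have the bond in C9-C1's place further along at the saddle point, 0 the one in O4-C6's place, and in 37 the two are level or no call can be made; for this step no call can be made. Within 7 points of the median of this step's class: there lie eight of ten or more of its steps, and so much a next step of the class has to allow for; less far the more downhill that next step is.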